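The forecaster thought of reluctance the moment it saw the structures. Step as drawn: `[N-:8]=[N+:1]=[O:5].c1cncc([C:6]#[CH:3])c1>>c1cncc(-[c:6]2[o:5][n:1][n:8][cH:3]2)c1`. As drawn, from left to right, this step is a 1,3-dipolar cycloaddition of nitrous oxide to an alkyne. Partner A is `[N-:8]=[N+:1]=[O:5]`, which bears N1, O5 and N8, and partner B is `[CH:3]#[C:6]c1cccnc1`, which bears C3 and C6.

Reading the drawing first. In partner A, N1 stands in the middle, joined to N8 on one side and to O5 on the other, with the formal positive charge on N1 and the formal negative charge on N8. In partner B, C3 carries a hydrogen and C6 carries the pyridine ring. O5-C6 and N8-C3 are the two bonds that form. On the right-hand side O5, N1, N8, C3 and C6 make up a five-membered ring, and the pyridine ring hangs from C6 as a substituent.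

Now the forecaster's line of thought, kept short. The forecaster reasoned that partner A would be a stable, linear, poorly polarizable triatomic with a wide gap between its frontier orbitals. It reasoned that this molecule would need considerable bending and charge reorganization before it could bond. Partner B would have to bend its substituents back as well. The forecaster argued that two molecules combining into one would also pay an entropic penalty. The forecaster concluded with one figure for the barrier in free energy, built from these costs.

For the geometry, the forecaster reasoned from the ends of the two partners. It assumed, probably wrongly, that N8 would be the nucleophilic end of partner A; in nitrous oxide that end is usually taken to be the oxygen. It assumed that C3 would be the accessible, electrophilic end of partner B. The forecaster expected the N8-C3 distance to be the shorter of the two forming distances at the transition state, and it expected O5-C6 to be the longer one. Following its probably mistaken premise about N8, the forecaster thought O5 would be the less nucleophilic end, and it also thought the aryl group would shield C6. The forecaster judged that the transition state would be central, with the energy released over the whole step set against the intrinsic cost of the barrier.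

Now the calculation. Convention for everything below: the setting, unless another is named: free energy (harmonic, 1 atm), PBE0-D3(BJ)/def2-TZVP//B3LYP-D3(BJ)/def2-SVP, the gas phase, with a barrier measured from the separated molecules. On the form of the path, the path runs in one stage.

Start with the price of getting both molecules into shape: the electronic distortion energy of partner A at B3LYP-D3(BJ)/def2-SVP in the gas phase, 29.3 kcal/mol, is larger than that of partner B, 9.4 kcal/mol. Against that stands an electronic interaction energy of -15.7 kcal/mol between the two distorted partners at the transition state at B3LYP-D3(BJ)/def2-SVP in the gas phase. Frontier orbitals next. Partner A has the HOMO of partner A at -9.4 eV at B3LYP-D3(BJ)/def2-SVP and the LUMO of partner A at -0.5 eV at B3LYP-D3(BJ)/def2-SVP. Partner B has the HOMO of partner B at -6.9 eV at B3LYP-D3(BJ)/def2-SVP and the LUMO of partner B at -1.5 eV at B3LYP-D3(BJ)/def2-SVP. Pairing them across the two molecules, the gap from the HOMO of partner A to the LUMO of partner B at B3LYP-D3(BJ)/def2-SVP, 7.9 eV, is larger than the gap from the HOMO of partner B to the LUMO of partner A at B3LYP-D3(BJ)/def2-SVP, 6.4 eV.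

How high is the pass? The first height to note down is a 23.1 kcal/mol barrier at B3LYP-D3(BJ)/def2-SVP in the gas phase, in electronic energy, above the separated molecules. The height that counts for these notes comes out as a 36.7 kcal/mol barrier at PBE0-D3(BJ)/def2-TZVP//B3LYP-D3(BJ)/def2-SVP in the gas phase, in free energy (harmonic, 1 atm), above the separated molecules. The blind forecast of 40.0 kcal/mol for the barrier in free energy (harmonic, 1 atm) above the separated molecules at PBE0-D3(BJ)/def2-TZVP//B3LYP-D3(BJ)/def2-SVP in the gas phase was 3.3 kcal/mol too high. Over the whole step the calculation gives a -33.1 kcal/mol reaction energy at PBE0-D3(BJ)/def2-TZVP//B3LYP-D3(BJ)/def2-SVP in the gas phase, in free energy (harmonic, 1 atm), between the separate, relaxed molecules of the two sides.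

Next, the geometry of the pass, one new contact at a time. The optimised structure has N8-C3 measuring 1.99 Å at the transition state. The forecast of 2.02 Å for N8-C3 was 0.03 Å too long, which counts as a hit. At the oxygen end the same structure has O5-C6 measuring 2.21 Å. The forecast of 2.35 Å for O5-C6 was 0.14 Å too long, which counts as a hit. For scale, the finished ring has O5-C6 measuring 1.33 Å at the product end of the path and N8-C3 measuring 1.37 Å.

Lengths alone leave open how far the bonding has come, so bond orders are the next thing to look at. One convention to keep in mind: bond orders are Wiberg bond orders in the IAO basis and charges are IAO charges, at B3LYP-D3(BJ)/def2-SVP. For the new contacts, the bond order of O5-C6 at the transition state, 0.25, is smaller than that of N8-C3, 0.40. Inside the old frameworks the calculation has an O5-N1 bond order of 1.44 at the transition state, an N1-N8 bond order of 2.11 and a C6-C3 bond order of 2.42.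

Now the progress of each new bond along its own course. O5-C6 has made 21% of its change in bond order. N8-C3 has made 32% of its change in bond order. Along the path O5-C6 lags behind N8-C3. The pair comes with a synchronicity of 0.80 at the transition state. On average the two forming bonds stand at 26% of their change in bond order at the transition state. The blind forecast that the transition state would be central does not hold: the transition state is early.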